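Both paths start from the same two molecules, the azide `COC[N:3]=[N+:4]=[N-:9]` and the alkyne `c1cc([C:6]#[CH:1])co1`. In the azide, the nitrogens N3, N4 and N9 form a chain: N3 carries the methoxymethyl group, N4 stands in the middle and N9 is the terminal atom. In the alkyne, C6 carries the furan ring and C1 bears a hydrogen at the end of the triple bond. On both paths the two ends of the nitrogen chain attach to the two carbons of the triple bond, two bonds form, and a ring of five atoms closes, made of three nitrogens and two carbons. On both paths N4 stays between N3 and N9, and the furan ring stays on C6.

What separates the paths is the pairing of the atoms. The substituted carbon at terminal nitrogen path joins N3 to C1 and N9 to C6: `COC[N:3]=[N+:4]=[N-:9].c1cc([C:6]#[CH:1])co1>>COC[n:3]1[n:4][n:9][c:6](-c2ccoc2)[cH:1]1`. Its product is `COC[n:3]1[cH:1][c:6](-c2ccoc2)[n:9][n:4]1`, where C1 stands between N3 and the furan-bearing carbon C6. The substituted carbon at substituted nitrogen path joins N3 to C6 and N9 to C1: `COC[N:3]=[N+:4]=[N-:9].c1cc([C:6]#[CH:1])co1>>COC[n:3]1[n:4][n:9][cH:1][c:6]1-c1ccoc1`. Its product is `COC[n:3]1[n:4][n:9][cH:1][c:6]1-c1ccoc1`, where N3 and C6 are direct neighbours in the ring.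

By bond order is meant the Wiberg bond order in the IAO basis, at B3LYP-D3(BJ)/def2-SVP. The fork raises three questions. How far have the new bonds come at each transition state? How high is each barrier? Can the two paths be told apart by those barriers?

On the path that pairs N3 with C1, the reacting atoms form a ring of five atoms at the transition state. There, N3-C1 stands at 23% of its change in bond order at the transition state of the substituted carbon at terminal nitrogen path, and N9-C6 stands at 21% of its change in bond order. The rival pairing brings N3 to C6 and N9 to C1. In that structure, N3-C6 stands at 20% of its change in bond order at the transition state of the substituted carbon at substituted nitrogen path, and N9-C1 stands at 25% of its change in bond order.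

With both structures in view, the energies come next. Energies are given in electronic energy at ωB97M-V/def2-TZVP//B3LYP-D3(BJ)/def2-SVP in the gas phase and a barrier is counted from the separated molecules, unless something else is named. The barrier in electronic energy above the separated molecules at ωB97M-V/def2-TZVP//B3LYP-D3(BJ)/def2-SVP in the gas phase on the substituted carbon at substituted nitrogen path, 18.4 kcal/mol, and that on the substituted carbon at terminal nitrogen path, 19.2 kcal/mol, are about the same. The gap between the two is the next thing to read: the barrier in electronic energy above the separated molecules at ωB97M-V/def2-TZVP//B3LYP-D3(BJ)/def2-SVP in the gas phase of the substituted carbon at terminal nitrogen path and that of the substituted carbon at substituted nitrogen path lie 0.8 kcal/mol apart, which counts as about the same. Can a winner be named on that gap? The substituted carbon at substituted nitrogen path and the substituted carbon at terminal nitrogen path lie too close to name a winner.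

What of the two transition states themselves? The two paths are about the same in the mean share of their change in bond order that the two forming bonds have made and the synchronicity, all at the transition state. Within each path, does one new bond run in front of the other? N3-C1 and N9-C6 are about equally far along at the transition state of the substituted carbon at terminal nitrogen path, and at the transition state of the substituted carbon at substituted nitrogen path, N9-C1 and N3-C6 are about equally far along. Where do these structures stand on the way from the separated molecules to the ring? The transition state is early in both paths.

Past the transition states, each path ends in its own ring, and the two rings carry the same two substituents in different positions. The reaction energy in electronic energy between the separate, relaxed molecules of the two sides at ωB97M-V/def2-TZVP//B3LYP-D3(BJ)/def2-SVP in the gas phase on the substituted carbon at substituted nitrogen path, -75.6 kcal/mol, and that on the substituted carbon at terminal nitrogen path, -74.7 kcal/mol, are about the same. There is a second pair of barriers to set beside the pair already given. The barrier in electronic energy above the separated molecules at B3LYP-D3(BJ)/def2-SVP in the gas phase on the substituted carbon at substituted nitrogen path, 12.7 kcal/mol, and that on the substituted carbon at terminal nitrogen path, 13.3 kcal/mol, are about the same.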